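The two reactants are `[CH3:4][CH2:7][N+:2](C)(C)[CH-:9]C#N` and `[CH3:4][CH2:7][N+:2](C)(C)[CH-:9][c:6]1cccc(C#N)c1`. Each has a quaternary nitrogen N2 with two methyl groups, an ethyl group and a carbon C9 that bears the formal negative charge. The ethyl group joins N2 through C7, and its terminal carbon C4 carries H4. The one change is the group on C9: a cyano group in one member, a 3-cyanophenyl group in the other. That group sits directly on an atom where a new bond forms. The reaction of the cyano member is drawn as `C[N+:2](C)([CH2:7][CH3:4])[CH-:9]C#N>>[CH2:4]=[CH2:7].C[N:2](C)[CH2:9]C#N`. In both members H4-C9 forms, H4-C4 breaks and C7-N2 breaks. The products are ethylene and a neutral tertiary amine that holds the former H4 on C9.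

The forecaster reasoned that the barrier would depend on how eager C9 would be to take the proton. A cyano group directly on C9 should hold the negative charge strongly and should leave the reactant low in energy. The forecaster argued that the transition state would keep only part of that stabilization. The 3-cyanophenyl ring should be a weaker acceptor than a nitrile, and its cyano group should act only inductively from the meta position. The forecaster concluded that the aryl member would be the stronger carbon base. The forecaster expected the 3-cyanophenyl member to have the lower barrier, and it guessed a clear gap between the two.

Barriers are counted from the reactant at its lowest located minimum; unless something else is named they are given in electronic energy, in the gas phase, at ωB97M-V/def2-TZVP//B3LYP-D3(BJ)/def2-SVP. On the ranking of the two members, the blind forecast that the 3-cyanophenyl member would have the lower barrier holds: the barrier in electronic energy above the reactant at its lowest located minimum at ωB97M-V/def2-TZVP//B3LYP-D3(BJ)/def2-SVP in the gas phase for the cyano member, 26.0 kcal/mol, is higher than that for the 3-cyanophenyl member, 21.0 kcal/mol. In the calculation, the barrier in electronic energy above the reactant at its lowest located minimum at ωB97M-V/def2-TZVP//B3LYP-D3(BJ)/def2-SVP in the gas phase of the 3-cyanophenyl member lies 5.0 kcal/mol below that of the cyano member. The size of that difference comes next. The blind forecast of 6.0 kcal/mol for the gap by which the 3-cyanophenyl member would lie below the other, both barriers taken in electronic energy above the reactant at its lowest located minimum at ωB97M-V/def2-TZVP//B3LYP-D3(BJ)/def2-SVP in the gas phase, came out 1.0 kcal/mol too large, which counts as a hit.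

Bond orders are Wiberg bond orders in the IAO basis, at B3LYP-D3(BJ)/def2-SVP. The varied group stands on C9. The next bond to ask about is H4-C9. H4-C9 at the transition state of the cyano member, 1.60 Å, is shorter than that bond at the transition state of the 3-cyanophenyl member, 1.65 Å. The bonds that break are H4-C4 and C7-N2, and C7-N2 is the one to take up now. C7-N2 at the transition state of the cyano member, 2.19 Å, is shorter than that bond at the transition state of the 3-cyanophenyl member, 2.25 Å. The two members are about the same in the H4-C4 distance, the share of its change in bond order that H4-C9 has made, the share of its change in bond order that H4-C4 has made and the share of its change in bond order that C7-N2 has made, all at the transition state.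

Each member also has its own balance among the three bonds. At the transition state of the cyano member, H4-C4 and H4-C9 are about equally far along, and C7-N2 is further along than H4-C9 at the transition state of the cyano member. At the transition state of the 3-cyanophenyl member, H4-C4 and H4-C9 are about equally far along, and at the transition state of the 3-cyanophenyl member, H4-C9 is less advanced than C7-N2. As for the position along the path, the transition state is central in both members.

Where the step ends is the remaining question. The reaction energy in electronic energy between the separate, relaxed molecules of the two sides at ωB97M-V/def2-TZVP//B3LYP-D3(BJ)/def2-SVP in the gas phase for the 3-cyanophenyl member, -25.3 kcal/mol, is lower than that for the cyano member, -14.8 kcal/mol. One further pair of barriers remains. The barrier in electronic energy above the reactant at its lowest located minimum at B3LYP-D3(BJ)/def2-SVP in the gas phase for the 3-cyanophenyl member, 11.5 kcal/mol, is lower than that for the cyano member, 15.5 kcal/mol.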